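Which bonds are made and broken in the step `C[C:1](C)([S@@+:5](c1ccoc1)[CH2-:7])[CH3:9]>>c1cc([S:5][CH3:7])co1.C[C:1](C)=[CH2:9]`, and which molecules stand on its two sides?

H9-C7 has to be made, and H9-C9 and C1-S5 have to be broken. The step drawn here, read from left to right, is an alpha',beta elimination of a free sulfonium ylide over five centres, the ylide carbon taking the beta hydrogen, giving an alkene and a sulfide. The reactant side is one molecule, the sulfonium ylide `[CH2-:7][S@+:5](c1ccoc1)[C:1](C)(C)[CH3:9]`, whose sulfur S5 carries a formal positive charge and whose methylene carbon C7 carries a formal negative charge. S5 holds three different groups, the tert-butyl group through C1, the furan ring and C7, and it is drawn with a defined configuration. The furan ring has five ring atoms, one of them oxygen. The tert-butyl carbon C1 carries three methyl groups, C9 is the carbon of one of them, and H9 is one of the three hydrogens on C9. Read along the bonds, C7, S5, C1, C9 and H9 make an open chain of five atoms, with C7 and H9 at its ends. The product side is two molecules. In the sulfide `[CH3:7][S:5]c1ccoc1`, methyl furyl sulfide, C7 is a methyl carbon with the former H9 as its third hydrogen, and S5 is neutral with two bonds, to C7 and to the furan ring, and has no stereocentre. In the alkene `[CH2:9]=[C:1](C)C`, isobutene, C9-C1 rises to a double bond, C9 is a methylene end with two hydrogens, and C1 carries the other two methyl groups. Neither product has a formal charge on any atom.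

Geometries, harmonic frequencies and energies are all computed at B3LYP-D3(BJ)/def2-SVP in the gas phase; throughout this class one molecule becomes two; each reaction energy is the difference between the separate, relaxed molecules of the two sides: what the product side has, less what the reactant side has; 298.15 K, every species an ideal gas at 1 atm; the entropy term means minus the temperature times the entropy of the product side less that of the reactant side, so lost entropy shows as a plus. In electronic energy the reaction energy is -33.3 kcal/mol, in free energy -46.2 kcal/mol: this step's correction comes to -12.9 kcal/mol. -12.1 kcal/mol is the entropy term by itself: splitting one molecule into two trades vibration for translation and rotation; the rest of the correction, -0.8 kcal/mol, is zero-point energy and thermal enthalpy. Across all classes, over 8,900 computed steps in which one molecule becomes two (none larger than 27 non-hydrogen atoms), the corrections have -15.2 kcal/mol as their median, and four in five of them lie from -17.1 kcal/mol to -13.4 kcal/mol; a step of an unknown class can go by the rule by the count of molecules: take 15.2 kcal/mol off its electronic reaction energy, with a margin of 1.9 kcal/mol. The margin is too narrow for some kinds of splitting, though, which take off about 18 kcal/mol. In this class by itself 62 steps are counted: a median correction of -13.0 kcal/mol, with four in five from -13.9 kcal/mol to -12.0 kcal/mol; this step lies inside that range. The class's rule gives a further step's reaction energy in free energy as its electronic reaction energy less 13.0 kcal/mol, and its margin is 1.0 kcal/mol, and at least four in five of the counted corrections lie that near the median; it is the correction's spread that the margin measures: how accurate the reaction energy is at this level is another matter. On this step the rule by the count of molecules gives -48.5 kcal/mol against -46.2 kcal/mol computed: 2.3 kcal/mol apart, outside the count's margin of 1.9 kcal/mol. With the class known, -33.3 kcal/mol less 13.0 kcal/mol comes to -46.3 kcal/mol, which leaves 0.1 kcal/mol to the computed -46.2 kcal/mol, inside the class's margin of 1.0 kcal/mol; of the two the class's rule lands nearer.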